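Two ketones, `[CH3:1][C:9]1=[C:4]([C:6](=[O:7])c2ccc(C#N)cc2)CCC1` and `[CH3:1][C:9]1=[C:4]([C:6](=[O:7])C2CC2)CCC1`, share a five-membered carbon ring whose double bond joins C4 and C9. C9 bears the methyl carbon C1, and C4 bears the carbonyl carbon C6, which is double-bonded to O7. The two molecules differ only on C6, which carries a 4-cyanophenyl group in the first and a cyclopropyl group in the second. The reaction as drawn is `N#Cc1ccc([C:6]([C:4]2=[C:9]([CH3:1])CCC2)=[O:7])cc1>>N#Cc1ccc(/[C:6](=[C:4]2\CCC[C:9]2=[CH2:1])[OH:7])cc1`, with `C1C[C:9]([CH3:1])=[C:4]([C:6](C2CC2)=[O:7])C1>>C1C[C:9](=[CH2:1])/[C:4](=[C:6](/C2CC2)[OH:7])C1` as its counterpart. H1-C1 breaks and H1-O7 forms. C1-C9 and C4-C6 rise to a double bond, while C9-C4 and C6-O7 drop to a single bond. The varied group stands on C6, next to O7, the atom that takes up H1.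

The forecaster reasoned that partial negative charge would build up on O7 and across the carbon skeleton at the transition state. It reasoned that the 4-cyanophenyl group would extend the forming pi system and, mistakenly, that the group would delocalize this charge, which resonance spreads over O7, C4 and C1 but not into a group on C6. The forecaster thought that the cyclopropyl group would stabilise the starting ketone by donation and would have no capacity to accept the charge. The forecaster concluded that the 4-cyanophenyl member would have the lower barrier. It reasoned that the group would act only through the carbonyl and that the gap between the two barriers would stay limited.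

Energies are given in electronic energy at ωB97M-V/def2-TZVP//B3LYP-D3(BJ)/def2-SVP in the gas phase and a barrier is counted from the reactant at its lowest located minimum, unless something else is named. As to the direction of the effect, the blind forecast that the 4-cyanophenyl member would have the lower barrier holds: the barrier in electronic energy above the reactant at its lowest located minimum at ωB97M-V/def2-TZVP//B3LYP-D3(BJ)/def2-SVP in the gas phase for the cyclopropyl member, 32.5 kcal/mol, is higher than that for the 4-cyanophenyl member, 30.6 kcal/mol. The blind forecast of 2.5 kcal/mol for the gap by which the 4-cyanophenyl member would lie below the other, both barriers taken in electronic energy above the reactant at its lowest located minimum at ωB97M-V/def2-TZVP//B3LYP-D3(BJ)/def2-SVP in the gas phase, came out 0.6 kcal/mol too large, which counts as a hit. Set member against member, the barrier in electronic energy above the reactant at its lowest located minimum at ωB97M-V/def2-TZVP//B3LYP-D3(BJ)/def2-SVP in the gas phase of the 4-cyanophenyl member lies 1.9 kcal/mol below that of the cyclopropyl member.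

The saddle points come next, and with them the hydrogen in transit between C1 and O7. Charges are IAO charges and bond orders are Wiberg bond orders in the IAO basis, at B3LYP-D3(BJ)/def2-SVP. For the two bonds at H1, H1-C1 and H1-O7 are about equally far along at the transition state of the 4-cyanophenyl member, and H1-C1 and H1-O7 are about equally far along at the transition state of the cyclopropyl member. Along the path, the transition state is central in both members. Across the pair, the two members are about the same in the mean share of their change in bond order that the two forming and breaking bonds have made, the charge on H1, the charge on C1, the charge on O7 and the synchronicity, all at the transition state.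

At the product end of the step, the reaction energy in electronic energy between the reactant and the product, each at its lowest located minimum at ωB97M-V/def2-TZVP//B3LYP-D3(BJ)/def2-SVP in the gas phase for the cyclopropyl member, 14.7 kcal/mol, is higher than that for the 4-cyanophenyl member, 11.5 kcal/mol. For comparison, the barrier in electronic energy above the reactant at its lowest located minimum at B3LYP-D3(BJ)/def2-SVP in the gas phase for the cyclopropyl member, 29.6 kcal/mol, is higher than that for the 4-cyanophenyl member, 26.8 kcal/mol.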